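What can be trusted before any energy enters? Only the drawing: `COC(=O)[N-:2][N+:8](C)=[CH2:1].C/[CH:5]=[CH:9]/CO>>COC(=O)[N:2]1[N:8](C)[CH2:1][C@@H:9](CO)[C@@H:5]1C`. N2 carries a methoxycarbonyl group and the formal negative charge. N8 carries a methyl group and the formal positive charge, and its double bond runs to the methylene end C1. On the alkene, C5 bears a methyl group and C9 a hydroxymethyl group. The step drawn here, read from left to right, is a 1,3-dipolar cycloaddition of an azomethine imine to an alkene. C1-C9 forms and N2-C5 forms. C1-N8 drops to a single bond, and C9-C5 drops to a single bond. Joined this way, N2, N8, C1, C9 and C5 make a ring of five atoms in the product.

Which structures do the energies rest on? The saddle point and the minima on both sides were optimised at B3LYP-D3(BJ)/def2-SVP, and every other level named here is a single point on those structures. The transition state is endo, the reference group being the methyl group on C5. Three questions remain open. How high is the saddle point? Does its height depend on the starting point of the count? What do other levels give for the same structures?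

The setting, unless another is named: electronic energy, B3LYP-D3(BJ)/def2-SVP, the gas phase, with a barrier measured from the separated molecules. The first thing to establish is the height above the separated molecules, and the calculation finds a 0.7 kcal/mol barrier above the separated molecules, in electronic energy at B3LYP-D3(BJ)/def2-SVP in the gas phase. Does the count change with the starting point? The molecules also meet in a complex, and from that structure the path has a 16.0 kcal/mol barrier above the complex of the two partners, in electronic energy at B3LYP-D3(BJ)/def2-SVP in the gas phase. Counted from the complex of the two partners the barrier in electronic energy at B3LYP-D3(BJ)/def2-SVP in the gas phase is 15.3 kcal/mol higher than counted from the separated molecules. The depth of the complex is no sharp number here: in a double-zeta basis close partners borrow each other's basis functions, and that lowers both the complex and the transition state by a few kcal/mol against the separated molecules. And what lies between the two ends of the step? Here the answer is a -51.5 kcal/mol reaction energy between the separate, relaxed molecules of the two sides, in electronic energy at B3LYP-D3(BJ)/def2-SVP in the gas phase.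

A sceptic now asks what a second level makes of the same structures. Single points on those geometries bring an 8.7 kcal/mol barrier above the separated molecules, in electronic energy at M06-2X/def2-TZVP//B3LYP-D3(BJ)/def2-SVP in the gas phase. What about the two ends of the step? For them, single points on those geometries bring a -50.3 kcal/mol reaction energy between the separate, relaxed molecules of the two sides, in electronic energy at M06-2X/def2-TZVP//B3LYP-D3(BJ)/def2-SVP in the gas phase. What is the shift against the level of the geometry? From B3LYP-D3(BJ)/def2-SVP to M06-2X/def2-TZVP//B3LYP-D3(BJ)/def2-SVP the barrier, counted from the separated molecules, rises by 8.0 kcal/mol; both barriers are in electronic energy in the gas phase.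

A third level remains to be checked in the same way. Single points on the same geometries bring a 6.8 kcal/mol barrier above the separated molecules, in electronic energy at ωB97X-D/6-311+G(d,p)//B3LYP-D3(BJ)/def2-SVP in the gas phase. The two ends of the step now stand at a -54.8 kcal/mol reaction energy between the separate, relaxed molecules of the two sides, in electronic energy at ωB97X-D/6-311+G(d,p)//B3LYP-D3(BJ)/def2-SVP in the gas phase. One question is left, the shift against the level of the geometry. From B3LYP-D3(BJ)/def2-SVP to ωB97X-D/6-311+G(d,p)//B3LYP-D3(BJ)/def2-SVP the barrier, counted from the separated molecules, rises by 6.1 kcal/mol; both barriers are in electronic energy in the gas phase.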